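`O=[C:5]=[CH:6]Cl.Clc1ccccc1[CH:7]=[O:4]`

Chlorine and hydrogen are the two substituents on C6, the end carbon of the ketene `O=[C:5]=[CH:6]Cl`, which is chloroketene. C6 is doubly bonded to C5, and C5 also carries a doubly bonded oxygen with no label and has no further neighbour. The second molecule, the aldehyde `Clc1ccccc1[CH:7]=[O:4]`, is ortho-chlorobenzaldehyde. Its formyl carbon C7 bears one hydrogen, is doubly bonded to O4 and is joined to a benzene ring. On that ring a chlorine stands on the carbon adjacent to the one that holds C7, and no other ring position is substituted. Chlorine thus appears directly on the reacting atom C6 and, in the other molecule, on the ring attached to C7.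

Written with labels on the reacting atoms, the step is `O=[C:5]=[CH:6]Cl.Clc1ccccc1[CH:7]=[O:4]>>O=[C:5]1[C@@H:6](Cl)[C@@H:7](c2ccccc2Cl)[O:4]1`. A new bond C6-C7 forms between the chlorine-bearing carbon of the ketene and the formyl carbon, and a new bond C5-O4 closes between the central carbon of the ketene and the aldehyde oxygen. C6-C5 drops to a single bond, and C7-O4 drops to a single bond. Every atom of both reactants is retained in the single product.

The product `O=[C:5]1[C@@H:6](Cl)[C@@H:7](c2ccccc2Cl)[O:4]1` is a beta-lactone, with a four-membered ring of three carbons and one oxygen. Around the ring the sequence runs from O4 to C5, on to C6, on to C7 and back to O4. C5 is the lactone carbonyl carbon, and its unlabelled oxygen stays doubly bonded outside the ring. O4, the former aldehyde oxygen, is the ring oxygen. C6 keeps its chlorine and its hydrogen and stands between C5 and C7. C7 keeps its hydrogen and the ortho-chlorophenyl group and stands between C6 and O4. C6 and C7 are the stereocentres of the product, and the drawn structure specifies the configuration at each.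

A card of this reaction's class is counted over 40 reactions that we have computed ourselves, each with a path that joins its two ends; each is, as drawn, a [2+2] cycloaddition of a ketene with a carbonyl compound to a beta-lactone; all of them pair a monosubstituted ketene with an aromatic aldehyde; of this reaction the same holds, and the card was counted without it. At ωB97M-V/def2-TZVP//B3LYP-D3(BJ)/def2-SVP in the gas phase, all energies are electronic; a barrier counts from the separated molecules. On the card the middle eight tenths of the barriers run from 12.4 kcal/mol to 24.0 kcal/mol, around a median of 19.0 kcal/mol: that median is the estimate for this reaction. As an estimate for a member left out, the median of the others has a mean absolute error of 3.7 kcal/mol; for 30% of the members it lies within two kcal/mol. This reaction's calculated barrier is 17.0 kcal/mol. Against the card's middle eight tenths this barrier lies inside the span. The estimate missed by 2.0 kcal/mol, too high; that is smaller than the card's mean error of 3.7 kcal/mol. At the saddle point, for C6-C7 the card's middle eight tenths run from 2.45 Å to 2.60 Å; the median of all, 2.54 Å, is the estimate; the calculated length, 2.47 Å, lies 0.07 Å from it; for C5-O4 the card's middle eight tenths run from 1.62 Å to 1.78 Å; the median of all, 1.70 Å, is the estimate; the calculated length, 1.72 Å, lies 0.02 Å from it. C6-C7 is the longer of the two forming bonds in the card's estimate and in the calculation alike. The saddle point is early, judged by how far the bond changes have come.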